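Notes on this pair, so I can rebuild it later. Start with what is drawn, methylsulfonyl member: `CS(=O)(=O)[C:2]([CH:5]=[CH2:1])=[CH2:7].Clc1ccccc1[CH:6]=[O:9]>>CS(=O)(=O)[C:2]1=[CH:5][CH2:1][C@@H:6](c2ccccc2Cl)[O:9][CH2:7]1`. The diene `[CH2:1]=[CH:5][C:2](=[CH2:7])S(C)(=O)=O` carries the methylsulfonyl group on C2, and the aldehyde `[O:9]=[CH:6]c1ccccc1Cl` carries a chlorophenyl ring on C6. The other member swaps in `[CH2:1]=[CH:5][C:2](=[CH2:7])CC`, with an ethyl group on that same C2; the aldehyde stays as it is. No new bond ends on C2. It is bonded to C7, one end of a new bond, and C1, the end of the other new bond, sits two bonds away from C2. Two bonds form: C1-C6 closes and C7-O9 closes. C6-O9 drops to a single bond, C1-C5 and C2-C7 drop to single bonds, and C5-C2 rises to a double bond. The product `CS(=O)(=O)C1=CC[C@@H](c2ccccc2Cl)OC1` has a six-membered ring with one oxygen in it.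

From these structures the forecaster pictured C1 attacking C6 with positive charge building on C2 and C7, but it was mistaken about C2: such an attack puts the charge on C5 and C7, the ends of the allyl unit. It reasoned that the ethyl group would enrich the diene and would support the supposed charge on C2. It reasoned that the methylsulfonyl group would pull electron density out of the diene and would work against that charge. The forecaster expected the ethyl member to have the lower barrier, and it guessed a gap in that direction.

Here the level is ωB97M-V/def2-TZVP//B3LYP-D3(BJ)/def2-SVP in the gas phase, energies are told in electronic energy and a barrier is measured from the separated molecules, save where something else is named. The blind forecast that the ethyl member would have the lower barrier does not hold: the barrier in electronic energy above the separated molecules at ωB97M-V/def2-TZVP//B3LYP-D3(BJ)/def2-SVP in the gas phase for the methylsulfonyl member, 17.8 kcal/mol, is lower than that for the ethyl member, 23.7 kcal/mol. On the size of the difference, the blind forecast of 5.0 kcal/mol for the gap by which the ethyl member would lie below the other, both barriers taken in electronic energy above the separated molecules at ωB97M-V/def2-TZVP//B3LYP-D3(BJ)/def2-SVP in the gas phase, came out 10.9 kcal/mol too large. Member against member, the barrier in electronic energy above the separated molecules at ωB97M-V/def2-TZVP//B3LYP-D3(BJ)/def2-SVP in the gas phase of the methylsulfonyl member lies 5.9 kcal/mol below that of the ethyl member.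

Now the two saddle points. The calculation has an endo transition state for each member, with the reacting atoms in a ring of six. The transition state is central in both members.

The varied group stands on C2, and C2 is bonded to C7. The bond to ask about next is C7-O9. In the optimised structures, C7-O9 at the transition state of the ethyl member, 1.97 Å, is longer than that bond at the transition state of the methylsulfonyl member, 1.84 Å. Bond orders are Wiberg bond orders in the IAO basis, at B3LYP-D3(BJ)/def2-SVP. For bond order at that same pair of atoms, the share of its change in bond order that C7-O9 has made at the transition state of the ethyl member, 42%, is smaller than that at the transition state of the methylsulfonyl member, 51%.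

Then the other new bond, C1-C6, at the other end of the diene. For this bond, C1-C6 at the transition state of the ethyl member, 2.08 Å, is shorter than that bond at the transition state of the methylsulfonyl member, 2.20 Å. On bond order, the share of its change in bond order that C1-C6 has made at the transition state of the methylsulfonyl member, 38%, is smaller than that at the transition state of the ethyl member, 46%.

Then the end of the path, the two products. The reaction energy in electronic energy between the separate, relaxed molecules of the two sides at ωB97M-V/def2-TZVP//B3LYP-D3(BJ)/def2-SVP in the gas phase for the methylsulfonyl member, -29.5 kcal/mol, is lower than that for the ethyl member, -27.5 kcal/mol. One more look at the barriers themselves: the barrier in electronic energy above the separated molecules at B3LYP-D3(BJ)/def2-SVP in the gas phase for the methylsulfonyl member, 10.8 kcal/mol, is lower than that for the ethyl member, 17.8 kcal/mol.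

Does the barrier go along with the C7-O9 distance at the transition state in this pair?

In this pair the lower barrier in electronic energy above the separated molecules at ωB97M-V/def2-TZVP//B3LYP-D3(BJ)/def2-SVP in the gas phase goes with the shorter C7-O9 distance at the transition state.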